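Groups at the reacting atoms, as drawn in `[H]/[O+:7]=[C-:5]/[C:8](=C/C)[CH2:4]C>>CC=[C:8]=[C:5]([OH:7])[CH2:4]C`: C8 bears an ethyl group, attached through its methylene carbon C4, and an ethylidene group, and its third neighbour is C5, which bears O7. In this step, as in every member of its class, a carbon-carbon bond forms, a carbon-carbon bond breaks, a carbon-carbon single bond becomes a double bond and a carbon-oxygen double bond becomes a single bond; the members are steps that start from one molecule, all from a public data set and recomputed here. Membership goes by the changing bonds and by which of them share an atom, not by what else the molecule bears; the largest member has 10 non-hydrogen atoms. The reactant is a branched six-carbon molecule with two formal charges, plus on O7 and minus on C5. O7 carries one hydrogen and is double-bonded to C5. C5 has just those two neighbours, O7 and C8, and bears no hydrogen of its own. C4 carries the methyl end of the ethyl group and two hydrogens. What happens is a shift of that ethyl group from C8 to the neighbouring C5: C4-C5 forms and C4-C8 breaks. In the same step C5-O7 drops to a single bond and C5-C8 rises to a double bond. At the saddle point C4, C5 and C8 form a ring of three atoms, with O7 outside it. The product, `CC=[C:8]=[C:5]([OH:7])[CH2:4]C`, is an uncharged allene: C8 now has two double bonds, one to C5 and one to the ethylidene carbon, and C5 bears a hydroxyl group and the ethyl group. Electronic energies in the gas phase, barriers from the minimum at the reactant end of the path; both levels on geometries from B3LYP-D3(BJ)/def2-SVP. The barrier of this step: 45.2 kcal/mol at B3LYP-D3(BJ)/def2-SVP; 46.3 kcal/mol at ωB97M-V/def2-TZVP; the move, +1.1 kcal/mol. Its class, 62 steps computed alike, has a median of +2.4 kcal/mol for that change, with eight of ten from +0.4 kcal/mol to +3.7 kcal/mol: this step lies inside that span. The barrier at ωB97M-V/def2-TZVP of a next step computed alike is estimated by its barrier at B3LYP-D3(BJ)/def2-SVP with the class's median added, give or take 2.0 kcal/mol: in the class itself that held for eight of ten or more of the steps. This step's own barriers, 45.2 kcal/mol at B3LYP-D3(BJ)/def2-SVP and 46.3 kcal/mol at ωB97M-V/def2-TZVP, differ by 1.1 kcal/mol; the sum with the median, 47.6 kcal/mol, is 1.3 kcal/mol off, within the allowance; for this one step adding the median widens the miss. This step is one of the 62 steps counted.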